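Student: How high is the barrier when `C/C(N)=N/OC(=O)O` falls apart into `C[C-]=[N+]=O` and `NC(=O)O`, and what does the transition state look like?

Tutor: Let us begin where somebody begins who has only the drawings. The forecaster pictured the amino nitrogen swinging over onto the carboxyl carbon within the same molecule while two other bonds give way. Before we go on with that reasoning, here is what the structures themselves say. In the labelled reaction `C/[C:9](=[N:3]/[O:6][C:1](=O)O)[NH2:7]>>C[C-:9]=[N+:3]=[O:6].O=[C:1](O)[NH2:7]` the amino nitrogen N7 sits on C9. C9 is doubly bonded to N3, N3 carries O6, and O6 carries the carboxyl carbon C1. The C1-N7 bond forms. The C9-N7 bond breaks. The C1-O6 bond breaks. The atoms N7, C9, N3, O6 and C1 make up a ring of five at the transition state.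

Now the rest of the reasoning. The forecaster judged that the ring would pose no particular difficulty, but that three bonds changing in one step should make the reorganisation of the electrons demanding. The forecaster thought that the oxygens on the carboxyl carbon would make it a willing partner for the incoming nitrogen. The forecaster held that the amino group should be a mediocre nucleophile. It reasoned that parting the amino nitrogen from its carbon would be the costly part, since the nitrogen was thought to give up its conjugation only as the new multiple bond develops. From these points the forecaster arrived at its guess for the barrier. On the position of the transition state, the forecaster argued that one fragment would be rich in energy and that the other fragment should compensate only partly. The forecaster therefore expected both breaking bonds to be stretched at the saddle point. It expected the carbon-oxygen bond to be the more stretched of the two, since the carbon-nitrogen bond was thought to give way with a delay.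

Then comes the calculation, beginning with the geometry. At the start it gives C9-N7 measuring 1.36 Å at the reactant end of the path and C1-O6 measuring 1.34 Å. The saddle point shows 1.45 Å for C1-N7 and 1.86 Å for C9-N7 and 2.34 Å for C1-O6 at the transition state. For the electronic side one convention is needed: charges are IAO charges and bond orders are Wiberg bond orders in the IAO basis, at B3LYP-D3(BJ)/def2-SVP. Within the ring the calculation gives C1-N7 with a bond order of 0.95 at the transition state, C9-N7 with a bond order of 0.48 and C1-O6 with a bond order of 0.14. For the two breaking bonds, the bond order of C9-N7 at the transition state, 0.48, is larger than that of C1-O6, 0.14. Over all three, on average the three forming and breaking bonds stand at 76% of their change in bond order at the transition state.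

You asked about the height, and for that a second convention is needed: energies are given in electronic energy at ωB97M-V/def2-TZVP//B3LYP-D3(BJ)/def2-SVP in the gas phase, unless something else is named, and a barrier is counted from the minimum at the reactant end of the path. The calculation gives a 64.4 kcal/mol barrier in electronic energy above the minimum at the reactant end of the path at ωB97M-V/def2-TZVP//B3LYP-D3(BJ)/def2-SVP in the gas phase. For the balance between the two ends it gives a reaction energy of 21.0 kcal/mol in electronic energy between the minima at the two ends of the path at ωB97M-V/def2-TZVP//B3LYP-D3(BJ)/def2-SVP in the gas phase. The functionals can be set side by side as well: the same saddle point gives a barrier in electronic energy above the minimum at the reactant end of the path in the gas phase of 57.3 kcal/mol at B3LYP-D3(BJ)/def2-SVP, 65.9 kcal/mol at M06-2X/def2-TZVP and 64.4 kcal/mol at ωB97M-V/def2-TZVP.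

Now we can go through the guesses one at a time. On the height: the blind forecast of 36.0 kcal/mol for the barrier in electronic energy above the minimum at the reactant end of the path at ωB97M-V/def2-TZVP//B3LYP-D3(BJ)/def2-SVP in the gas phase came out 28.4 kcal/mol too low. On the position along the path: the blind forecast that the transition state would be late holds: this is a late transition state. On the bond from the amino nitrogen to its old carbon: the blind forecast of 1.85 Å for C9-N7 at the transition state came out 0.01 Å too short, which counts as a hit. On the bond from the carboxyl carbon to its old oxygen: the forecast of 1.95 Å for C1-O6 came out 0.39 Å too short.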